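What happens to this sulfur-containing ring, bond by bond, and how high is the barrier for it?

Begin with the groups at the reacting atoms, as drawn in `CO[C:6]1=[CH:2][CH2:4][S:1](=O)(=O)[CH2:5]1>>CO[C:6]([CH:2]=[CH2:4])=[CH2:5].O=[S:1]=O`. S1 bears two oxygen atoms, and its two ring neighbours are the methylene carbons C4 and C5. The step drawn here, read from left to right, is a cheletropic loss of sulfur dioxide from a 3-sulfolene to a diene.

The reactant is a ring of five atoms: one sulfur and four carbons. Walk round it from sulfur and you meet S1, C4, C2, C6, C5, and then S1 again. C2 and C6 carry the one carbon-carbon double bond of the ring. C2 bears a single hydrogen. C6 bears a methoxy group and no hydrogen, and the oxygen of that group is attached directly to the double bond. The two sides of the ring therefore differ: C4 is bonded to the hydrogen-bearing C2, whereas C5 is bonded to C6, the carbon with the methoxy group. So C4 and C5 are two different methylene carbons, each with two hydrogens.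

Now the changes. Two bonds break, C4-S1 and C5-S1, and sulfur departs with both of its oxygen atoms as sulfur dioxide, `O=S=O`. The four carbons stay linked in the order C4, C2, C6, C5, and every hydrogen stays on its carbon. In the diene `[CH2:4]=[CH:2][C:6](=[CH2:5])OC`, C4-C2 rises to a double bond, C6-C5 rises to a double bond, and C2-C6 drops to a single bond. C4 and C5 are now methylene ends of an open chain, and the methoxy group remains on C6.

Electronic energies in the gas phase, barriers from the reactant at its lowest located minimum; both levels on geometries from B3LYP-D3(BJ)/def2-SVP. 0.0 kcal/mol: by so much this step's barrier moves from B3LYP/def2-SVP, 20.6 kcal/mol, to B3LYP-D3(BJ)/def2-SVP, 20.6 kcal/mol. The 477 steps of its class computed alike show 0.0 kcal/mol in the median for that change, eight of ten between -1.0 kcal/mol and +1.1 kcal/mol: this step lies inside that span. Between B3LYP/def2-SVP and B3LYP-D3(BJ)/def2-SVP the class's median move is small, 0.0 kcal/mol: on a next step of this class computed alike it is the allowance that counts: 1.1 kcal/mol around the barrier at B3LYP/def2-SVP with the median added, as in eight of ten or more of these steps. Tried on this step: 20.6 kcal/mol expected, 20.6 kcal/mol found at B3LYP-D3(BJ)/def2-SVP: off by 0.0 kcal/mol, inside the allowance. On the same geometries the more reliable ωB97M-V/def2-TZVP gives this step a barrier of 34.4 kcal/mol.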